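Start with the groups on and next to the reacting atoms in `N#C[C:4]([CH:6]=[CH2:7])=[CH2:3].C1CC1[CH:1]=[S:5]>>N#C[C:4]1=[CH:6][CH2:7][S:5][C@@H:1](C2CC2)[CH2:3]1`. The step drawn here, read from left to right, is a hetero-Diels-Alder reaction of a diene with a thiocarbonyl compound.

What do you see on the left? The diene `[CH2:7]=[CH:6][C:4](=[CH2:3])C#N` is a chain of four carbons, C3, C4, C6 and C7, with its double bonds at C3-C4 and C6-C7, and both of its ends are methylene groups. The cyano group stands on C4, an inner carbon of the diene, right next to the reacting end C3. And the partner? The thiocarbonyl compound `[S:5]=[CH:1]C1CC1` has its double bond at C1-S5, and C1 bears one hydrogen and a cyclopropyl group.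

Which bonds change? Two bonds form: C3-C1 joins one end of the diene to the thiocarbonyl carbon, and C7-S5 joins the other end to the sulfur. C3-C4, C6-C7 and C1-S5 each drop to a single bond, and C4-C6 rises to a double bond.

What is new in the product `N#C[C:4]1=[CH:6][CH2:7][S:5][C@@H:1](C2CC2)[CH2:3]1`? It has a six-membered ring with one sulfur atom in it, and C1 is a saturated ring carbon drawn with one defined configuration. And at the saddle point? The reacting atoms form a ring of six atoms, and the shape is exo, with the cyclopropyl group as reference.

Harmonic frequencies, geometries and energies all come from B3LYP-D3(BJ)/def2-SVP; ideal gases, 1 atm each, 298.15 K; both barriers are heights above the separated molecules; throughout this class two molecules meet at the saddle point. The Gibbs free energy of activation is the electronic barrier plus the changes in zero-point energy and thermal enthalpy, plus the entropy term, which is minus the temperature times the change in entropy. A correction of +14.1 kcal/mol leads from this step's barrier of 6.2 kcal/mol in electronic energy to 20.3 kcal/mol in free energy. +13.4 kcal/mol is the entropy term by itself: where two molecules moved and turned freely, one unit does so at the saddle point, and the rest has become vibration. 148 steps of the class are counted: their median correction is +14.7 kcal/mol, and four of five run from +13.8 kcal/mol to +15.8 kcal/mol; this step's correction lies inside that range. With only the electronic barrier of a further step in hand: add 14.7 kcal/mol, keep 1.1 kcal/mol as margin; at least four of five counted steps lay inside. The rule's answer for this step is 20.9 kcal/mol, the calculated barrier 20.3 kcal/mol; they part by 0.6 kcal/mol: inside the margin.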